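One molecule, `Clc1ccc([N:2]=[N+:8]=[N-:6])cc1`, ends in a chain of three nitrogen atoms. N2 carries a benzene ring, and that ring bears a chlorine atom at the position opposite N2. N8, in the middle of the chain, carries a formal positive charge and no other group. N6, at the end of the chain, carries a formal negative charge and no other group. The other molecule, `[CH:3]#[CH:1]`, has a single hydrogen atom on each of C3 and C1, and a triple bond joins these two carbons.

Written as one step, the reaction is `Clc1ccc([N:2]=[N+:8]=[N-:6])cc1.[CH:3]#[CH:1]>>Clc1ccc(-[n:2]2[n:8][n:6][cH:1][cH:3]2)cc1`. As drawn, from left to right, this step is a 1,3-dipolar cycloaddition of an azide to an alkyne. Two bonds form, N2-C3 and N6-C1. The product, `Clc1ccc(-n2ccnn2)cc1`, holds a five-membered ring of three nitrogen atoms and two carbon atoms, and the chlorine-bearing benzene ring stands on one ring nitrogen.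

How high is the saddle point between the two molecules and this ring, and what energy separates the two sides? The saddle point and the minima on both sides were optimised at B3LYP-D3(BJ)/def2-SVP in the gas phase. Here the level is B3LYP-D3(BJ)/def2-SVP in the gas phase, energies are told in electronic energy and a barrier is measured from the separated molecules, save where something else is named. For the climb, the calculation has a 13.7 kcal/mol barrier in electronic energy above the separated molecules at B3LYP-D3(BJ)/def2-SVP in the gas phase. For the step as a whole, it has a reaction energy that comes to -72.5 kcal/mol in electronic energy between the separate, relaxed molecules of the two sides at B3LYP-D3(BJ)/def2-SVP in the gas phase.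

Every further level is a single point on those geometries: the atoms stay where the optimisation left them, and the energy alone is worked out anew. What does M06-2X/6-311+G(d,p) give for this saddle point? On those geometries the climb comes out as a 19.7 kcal/mol barrier in electronic energy above the separated molecules at M06-2X/6-311+G(d,p)//B3LYP-D3(BJ)/def2-SVP in the gas phase. For the step as a whole there is a reaction energy that comes to -71.9 kcal/mol in electronic energy between the separate, relaxed molecules of the two sides at M06-2X/6-311+G(d,p)//B3LYP-D3(BJ)/def2-SVP in the gas phase. Going from B3LYP-D3(BJ)/def2-SVP to M06-2X/6-311+G(d,p)//B3LYP-D3(BJ)/def2-SVP, in electronic energy in the gas phase, raises the barrier, counted from the separated molecules, by 6.0 kcal/mol.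

Now the basis set changes. What comes out at M06-2X/def2-TZVP? The saddle point now stands at a 21.8 kcal/mol barrier in electronic energy above the separated molecules at M06-2X/def2-TZVP//B3LYP-D3(BJ)/def2-SVP in the gas phase. The step as a whole comes with a reaction energy that comes to -70.0 kcal/mol in electronic energy between the separate, relaxed molecules of the two sides at M06-2X/def2-TZVP//B3LYP-D3(BJ)/def2-SVP in the gas phase. Going from B3LYP-D3(BJ)/def2-SVP to M06-2X/def2-TZVP//B3LYP-D3(BJ)/def2-SVP, in electronic energy in the gas phase, raises the barrier, counted from the separated molecules, by 8.1 kcal/mol.

A final change keeps that basis set and brings in another functional. What does ωB97X-D/def2-TZVP give for this saddle point? On the same geometries the climb comes out as a 21.0 kcal/mol barrier in electronic energy above the separated molecules at ωB97X-D/def2-TZVP//B3LYP-D3(BJ)/def2-SVP in the gas phase. For the step as a whole there is a reaction energy that comes to -72.2 kcal/mol in electronic energy between the separate, relaxed molecules of the two sides at ωB97X-D/def2-TZVP//B3LYP-D3(BJ)/def2-SVP in the gas phase. Going from B3LYP-D3(BJ)/def2-SVP to ωB97X-D/def2-TZVP//B3LYP-D3(BJ)/def2-SVP, in electronic energy in the gas phase, raises the barrier, counted from the separated molecules, by 7.3 kcal/mol.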